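`O=[S@@:7]1[CH2:6][CH:2]=[CH:5][C@H:8](C2CCC2)[O:9]1`

What sits on the reacting atoms? C8 carries the cyclobutyl group and the ring oxygen O9, C6 is a bare methylene joined to S7, and S7 bears a second oxygen beside O9. The double bond C2-C5 lies between C6 and C8. The step as drawn is `O=[S@@:7]1[CH2:6][CH:2]=[CH:5][C@H:8](C2CCC2)[O:9]1>>O=[S:7]=[O:9].C1CC(/[CH:8]=[CH:5]\[CH:2]=[CH2:6])C1`. The step drawn here, read from left to right, is a retro-hetero-Diels-Alder loss of sulfur dioxide from a sultine to a diene.

What has to change? C6-S7 and C8-O9 break, which opens the six-membered ring. C2-C5 drops to a single bond, while C6-C2, C5-C8 and O9-S7 each rise to a double bond.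

What should that cost? The forecaster reasoned that stretching the two breaking bonds should set the barrier. It reasoned that the gain of a conjugated diene and a very stable small molecule should hold that cost down. The cyclobutyl group on C8 was expected to weaken the carbon-oxygen bond slightly and so lower the barrier a little. The forecaster expected the cis placing of that group in the diene to cost some stability. It reasoned that the step should be uphill in electronic energy and that entropy should be what drives it.

Before any number can be trusted, the yardstick has to be fixed: the level is ωB97M-V/def2-TZVP//B3LYP-D3(BJ)/def2-SVP in the gas phase and the energies are given in electronic energy, unless something else is named; a barrier is counted from the reactant at its lowest located minimum. This step's numbers are for its exo transition state. The calculation gives a 29.2 kcal/mol barrier in electronic energy above the reactant at its lowest located minimum at ωB97M-V/def2-TZVP//B3LYP-D3(BJ)/def2-SVP in the gas phase. The blind forecast of 27.0 kcal/mol for the barrier in electronic energy above the reactant at its lowest located minimum at ωB97M-V/def2-TZVP//B3LYP-D3(BJ)/def2-SVP in the gas phase lies 2.2 kcal/mol under the calculated value.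

Is that the barrier, though, once vibrations enter? The next rung is a 27.5 kcal/mol barrier in electronic energy with zero-point energy above the reactant at its lowest located minimum at ωB97M-V/def2-TZVP//B3LYP-D3(BJ)/def2-SVP in the gas phase. Heat content brings a 27.7 kcal/mol barrier in enthalpy above the reactant at its lowest located minimum at ωB97M-V/def2-TZVP//B3LYP-D3(BJ)/def2-SVP in the gas phase. The harmonic treatment of entropy yields a 27.7 kcal/mol barrier in free energy (harmonic, 1 atm) above the reactant at its lowest located minimum at ωB97M-V/def2-TZVP//B3LYP-D3(BJ)/def2-SVP in the gas phase.

How far can soft vibrations be trusted as oscillators? The treatment of low modes after Grimme places each vibration's entropy between that of a harmonic oscillator and that of a free rotor, closer to the rotor the softer the vibration, while zero-point energy and enthalpy stay harmonic. With that treatment the climb comes out as a 27.4 kcal/mol barrier in free energy (low modes after Grimme, 1 atm) above the reactant at its lowest located minimum at ωB97M-V/def2-TZVP//B3LYP-D3(BJ)/def2-SVP in the gas phase.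

Does the standard state enter? The change of standard state brings a 27.4 kcal/mol barrier in free energy (low modes after Grimme, 1 M) above the reactant at its lowest located minimum at ωB97M-V/def2-TZVP//B3LYP-D3(BJ)/def2-SVP in the gas phase.

And from where is the climb counted? The path has a starting minimum of its own, and from it the calculation finds a 29.2 kcal/mol barrier in electronic energy above the minimum at the reactant end of the path at ωB97M-V/def2-TZVP//B3LYP-D3(BJ)/def2-SVP in the gas phase.

Where does the step lead? The step has a reaction energy of 9.4 kcal/mol in electronic energy between the minima at the two ends of the path at ωB97M-V/def2-TZVP//B3LYP-D3(BJ)/def2-SVP in the gas phase. It also has a reaction energy of 9.9 kcal/mol in electronic energy between the minima at the two ends of the path at B3LYP-D3(BJ)/def2-SVP in the gas phase. The calculation records a reaction energy of 10.9 kcal/mol in electronic energy between the separate, relaxed molecules of the two sides at ωB97M-V/def2-TZVP//B3LYP-D3(BJ)/def2-SVP in the gas phase. The blind forecast of 6.0 kcal/mol for the reaction energy in electronic energy between the separate, relaxed molecules of the two sides at ωB97M-V/def2-TZVP//B3LYP-D3(BJ)/def2-SVP in the gas phase lies 4.9 kcal/mol under the calculated value.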